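The reactant `[CH3:8][CH2:11][O:9][C@H:6]1[CH2:3][C@H:5]1C` is a three-membered carbon ring with two substituents. C6 carries one hydrogen and bears the ethoxy group through O9. The neighbouring ring carbon, labelled C5 in channel 3, bears a methyl group, and the third ring carbon, labelled C3 in channel 2, is a methylene. Within the ethoxy group, O9 is bonded to the methylene carbon C11, and C11 is bonded to the terminal methyl carbon C8.

Three channels share this reactant. Channel 1 is drawn as `C[C@@H]1C[C@@H:6]1[O:9][CH2:11][CH3:8]>>[CH2:8]=[CH2:11].[H][H].C[C@@H]1C[C:6]1=[O:9]`. Here H8a-H6 forms, and C8-H8a, C11-O9 and C6-H6 break; C8-C11 rises to a double bond, and O9-C6 rises to a double bond. The ring stays closed, and the three product molecules share one optimised structure. Channel 3 is drawn as `CC[O:9][C@H:6]1C[C@H:5]1C>>CC[O+:9]=[C-:6]C[CH2:5]C`. Here the ring bond C6-C5 breaks, C6-H6 breaks and C5-H6 forms. O9-C6 rises to a double bond, and the one product molecule has a formal plus charge on O9 and a formal minus charge on C6. Channel 2 is drawn as `C[C@@H]1[CH2:3][C@@H:6]1[O:9][CH2:11][CH3:8]>>C[C@H]([CH2:3][CH2:8][CH3:11])[CH:6]=[O:9]`. Here the ring bond C6-C3 breaks, as do C11-O9 and C8-H8b; C8-C3 and C11-H8b form, and O9-C6 rises to a double bond. The product is one molecule, an open-chain aldehyde. Thus C11-O9 breaks in channels 1 and 2, a ring bond breaks in channels 3 and 2, and C6-H6 breaks in channels 1 and 3.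

One would expect the channels to differ in how much bond reorganisation each transition state must hold. The forecaster reasoned that channel 3 would open a weak ring bond and would gain from the lone pairs of O9, so it expected that this barrier would lie below the other two. The forecaster judged that joining two hydrogens in one cyclic transition state would be geometrically awkward, and it reasoned that no ring opening would help channel 1. The forecaster reasoned that a carbon migrating across the framework would make channel 2 the most demanding, and it expected that transition state to lie above the other two.

Unless something else is named, an energy here is an electronic energy at ωB97X-D3/def2-TZVP in the gas phase, and a barrier is counted from the reactant as the data set optimised it. The energies at ωB97X-D3/def2-TZVP are those of the data set of Grambow, Pattanaik and Green; the set checked for each saddle point that the motion of the imaginary mode fits the bonds that change and reports no path followed down from any of them; bond orders, charges and any energy named at B3LYP-D3(BJ)/def2-SVP are ours, on the data set's geometries. The blind forecast that the barriers would rise in the order channel 3, channel 1 and channel 2 holds: in rising order of the barrier in electronic energy at ωB97X-D3/def2-TZVP in the gas phase (above the reactant as the data set optimised it): channel 3, 59.0 kcal/mol; channel 1, 91.6 kcal/mol; channel 2, 99.6 kcal/mol.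

Channel 3 has the smallest barrier of the channels told here, and the barrier in electronic energy at ωB97X-D3/def2-TZVP in the gas phase (above the reactant as the data set optimised it) of channel 3 lies 32.6 kcal/mol below that of channel 1. Set beside channel 2, the barrier in electronic energy at ωB97X-D3/def2-TZVP in the gas phase (above the reactant as the data set optimised it) of channel 3 lies 40.6 kcal/mol below that of channel 2. Turning to the two sides of each step: in rising order of the reaction energy in electronic energy at ωB97X-D3/def2-TZVP in the gas phase (between the two sides as the data set optimised them): channel 2, -23.1 kcal/mol; channel 3, 32.7 kcal/mol; channel 1, 53.9 kcal/mol.

The charges are IAO charges and the bond orders are of Wiberg's kind, in the IAO basis, at B3LYP-D3(BJ)/def2-SVP on the data set's geometries. At the saddle point of channel 1 the reacting atoms form a ring of six atoms. The four forming and breaking bonds have made 63% of their change in bond order on average at the transition state of channel 1, and the transition state of channel 1 is late. The reacting atoms of channel 2 also form a ring of six atoms at the saddle point. The several forming and breaking bonds have made 50% of their change in bond order on average at the transition state of channel 2, and the transition state of channel 2 is central. In channel 3, three of the four named atoms form a ring at the saddle point, and a bond that changes lies outside it. The three forming and breaking bonds have made 42% of their change in bond order on average at the transition state of channel 3, and the transition state of channel 3 is central.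

C6 is the ring carbon that bears O9 in all three channels, and the calculation places on it -0.09 e on C6 at the transition state of channel 3, 0.26 e on C6 at the transition state of channel 1 and 0.16 e on C6 at the transition state of channel 2. O9 itself, in the two channels that break C11-O9, carries -0.46 e on O9 at the transition state of channel 1 and -0.56 e on O9 at the transition state of channel 2.

Across the three saddle points, in rising order of the synchronicity at the transition state: channel 2, 0.81; channel 1, 0.92, and channel 3, 0.96, about the same. At the transition state of channel 1, C11-O9 is further along than H8a-H6. In channel 2, C3 is the atom at which C6-C3 breaks and C8-C3 forms. At the transition state of channel 2, C11-O9 is further along than C8-C3, and at the transition state of channel 2, C11-O9 is further along than C6-C3. At the transition state of channel 2, C8-C3 is less advanced than C8-H8b, and at the transition state of channel 2, C6-C3 is less advanced than C8-H8b. C11-H8b is further along than C8-C3 at the transition state of channel 2, and at the transition state of channel 2, C11-H8b is further along than C6-C3.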